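Notes for later, groups at the reacting atoms first, read off `C[C:2]#[N+:4][N-:5][C:7](c1cc(F)cc(F)c1)=[C:3](C)[CH3:10]>>C/[CH:2]=[N:4]/[N:5]=[C:7](/c1cc(F)cc(F)c1)[C:3](C)=[CH2:10]`. C2 bears a methyl group and has a triple bond to N4. C10 is one of the two methyl groups on C3, and H10 is the one named hydrogen on it. C3 has a double bond to C7, and C7 carries N5 and a phenyl ring with fluorine on both meta positions.

As drawn, from left to right, this step is a [1,6] shift of hydrogen from a methyl group, cis to the dipole on the far carbon of the vinyl group, to the nitrile carbon of an N-vinyl nitrile imine, giving an azine. This shift is one of two rival steps of this nitrile imine, and this calculation does not show it to beat the other, ring closure to a 4H-pyrazole.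

The reactant is a neutral molecule with separated formal charges: plus on N4, minus on N5. Counting along the backbone, C2, N4, N5, C7, C3 and C10 make a chain of six heavy atoms, with C2 at one end and C10 at the other. H10 passes from C10 to C2. That gives one new bond to hydrogen, H10-C2, and one lost, H10-C10. The product is an azine and carries no formal charges. Its C2 holds a methyl group and the former H10, and N4-C2 is a triple bond on the left of the arrow and a double bond on the right. C7-N5 rises to a double bond. The two carbon-nitrogen double bonds now flank the pair N4 and N5. C3-C7 drops to a single bond. C10-C3 rises to a double bond, and C10 is now a methylene end on C3, next to the remaining methyl group there.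

The energies are electronic, in the gas phase; the two levels differ in how the energy is computed, not in the structures: the geometries are those of B3LYP-D3(BJ)/def2-SVP; each reaction energy is taken between the reactant and the product, each at its lowest located minimum. This step's reaction energy is -21.0 kcal/mol at B3LYP-D3(BJ)/def2-SVP and -27.2 kcal/mol at ωB97M-V/def2-TZVP: a shift of -6.2 kcal/mol. Within the class, over 99 counted steps, the same change of level shifts the reaction energy by -7.2 kcal/mol in the median, by -8.6 kcal/mol to -5.9 kcal/mol in eight of ten; this step, one of those counted, lies inside that span. With a further step of this class in hand, its reaction energy at B3LYP-D3(BJ)/def2-SVP less 7.2 kcal/mol stands for the one at ωB97M-V/def2-TZVP, allowing 1.4 kcal/mol, that span's farthest reach from its median; such a margin covers the move from one level to the other and says nothing of the error left at the second. Applied to this step, the rule turns -21.0 kcal/mol into -28.2 kcal/mol (less 7.2 kcal/mol); at ωB97M-V/def2-TZVP the calculation gives -27.2 kcal/mol, 1.0 kcal/mol away, inside the margin; if the 7.2 kcal/mol is left out, the gap comes to 6.2 kcal/mol.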